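Question: for the ring opening `C=C(O)[C:1]1=[CH:6][CH:5](N)[CH2:7]1>>C=C(O)[C:1](/[CH:6]=[CH:5]/N)=[CH2:7]`, how much does the barrier move when the level of theory is changed while the stationary points are kept?

Four bonds among the labelled atoms have to change. C5-C7 breaks. C5-C6 rises to a double bond, C1-C6 drops to a single bond, and C7-C1 rises to a double bond. In the reactant `C=C(O)[C:1]1=[CH:6][CH:5](N)[CH2:7]1` the atoms C1, C6, C5 and C7 make up a four-membered ring: C1 carries the side chain with the hydroxyl group, C5 carries the amino group, and C7 is a methylene carbon. In the product `C=C(O)[C:1](/[CH:6]=[CH:5]/N)=[CH2:7]` that ring is open, C7 is a terminal methylene end on C1, and the amino group stands at the end of the chain that runs from C1 through C6 to C5. At the saddle point the reacting atoms form a ring of four atoms. No atom leaves and none arrives, so the step is a rearrangement within one molecule.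

The saddle point and the minima on both sides of it were optimised at B3LYP-D3(BJ)/def2-SVP in the gas phase; each further level enters as a single point on those structures. Throughout this answer, energies are given in electronic energy at B3LYP-D3(BJ)/def2-SVP in the gas phase, unless something else is named, and a barrier is counted from the minimum at the reactant end of the path.

Three things are open. What does the dispersion term do to the barrier? Which way, and by how much, does each of the two further levels move it? How high is the barrier at each level?

The dispersion term is taken by itself: at B3LYP-D3(BJ)/def2-SVP, in electronic energy, the D3(BJ) dispersion term moves the barrier, counted from the minimum at the reactant end of the path, by 0.4 kcal/mol, which counts as about the same.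

Now the two further levels are taken up. As the calculation gives it, set against B3LYP-D3(BJ)/def2-SVP, M06-2X/def2-TZVP//B3LYP-D3(BJ)/def2-SVP raises the barrier, counted from the minimum at the reactant end of the path, by 3.4 kcal/mol, both in electronic energy in the gas phase. Likewise, set against B3LYP-D3(BJ)/def2-SVP, ωB97M-V/def2-TZVP//B3LYP-D3(BJ)/def2-SVP raises the barrier, counted from the minimum at the reactant end of the path, by 4.1 kcal/mol, both in electronic energy in the gas phase.

With the shifts stated, the barriers themselves can be given: with the saddle point and the minima on both sides kept as optimised at B3LYP-D3(BJ)/def2-SVP, the barrier in electronic energy above the minimum at the reactant end of the path in the gas phase comes to 21.2 kcal/mol at B3LYP-D3(BJ)/def2-SVP, 21.6 kcal/mol at B3LYP/def2-SVP, 24.6 kcal/mol at M06-2X/def2-TZVP and 25.3 kcal/mol at ωB97M-V/def2-TZVP.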